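What bonds change in the step `CC(=O)C(C)(C)[C:3]#[CH:9].C[S:6][OH:5]>>CC(=O)C(C)(C)[C:3](=[CH2:9])[S@@:6](C)=[O:5]`, and how high is its barrier?

The bonds to be made are C9-H5 and C3-S6, and the bond to be broken is O5-H5. As drawn, from left to right, this step is a syn addition of a sulfenic acid to an alkyne over five centres, giving the vinyl sulfoxide. The alkyne `[CH:9]#[C:3]C(C)(C)C(C)=O` is terminal: C9 carries one hydrogen, and its triple-bonded partner C3 carries a quaternary carbon. That quaternary carbon bears two methyl groups and an acetyl group. The sulfenic acid `C[S:6][OH:5]` has S6 bonded to a methyl group and to O5, and O5 carries H5. H5 ends on the terminal carbon C9, S6 ends on the internal carbon C3, and C9-C3 drops to a double bond. The product `[CH2:9]=[C:3]([S@@:6](C)=[O:5])C(C)(C)C(C)=O` has a methylene end at C9, which now bears the former H5 beside its original hydrogen. S6 now has three atoms bonded to it, the methyl carbon, C3 and O5, with the sulfur-oxygen bond drawn double and the configuration at sulfur drawn as one definite arrangement.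

One level throughout, B3LYP-D3(BJ)/def2-SVP, gas phase, geometries and harmonic frequencies included; in this class two molecules meet at the saddle point; each barrier is taken from the separated molecules. Vibrations keep half a quantum each even at absolute zero: the zero-point energy; its change on the way to the saddle point goes into the barrier. This step's barrier goes from 4.8 kcal/mol in electronic energy to 3.7 kcal/mol with zero-point energy: by -1.1 kcal/mol. With 338 of the class's steps counted the median correction is -1.3 kcal/mol; four in five range from -1.6 kcal/mol to -0.7 kcal/mol; the step told here lies inside that range. Take 1.3 kcal/mol off a further step's electronic barrier to estimate its barrier with zero-point energy; of the class's counted steps at least four in five lay within the margin, 0.6 kcal/mol. What the median correction gives here, 3.5 kcal/mol, misses the computed 3.7 kcal/mol by 0.2 kcal/mol: inside the margin.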